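The groups at the reacting atoms can be read off the reaction as drawn, `CC(=O)O[C:6]1=[CH:5][CH:9]=[CH:8][C@@H:1]1[SiH3:7]>>CC(=O)O[C@@:6]1([SiH3:7])[CH:5]=[CH:9][CH:8]=[CH:1]1`. C1 carries a silyl group and one hydrogen. Its ring neighbour C6 carries an acetoxy group, bound through the ester oxygen, and no hydrogen. As drawn, from left to right, this step is a [1,5]-sigmatropic shift of a silyl group around a cyclopentadiene ring.

What is each molecule? The reactant, `CC(=O)O[C:6]1=[CH:5][CH:9]=[CH:8][C@@H:1]1[SiH3:7]`, is a ring of five carbon atoms with two double bonds, one between C6 and C5, the other between C9 and C8. C1 is its saturated ring carbon, with four single bonds: to C6, to C8, to silicon and to hydrogen. The product, `CC(=O)O[C:6]1([SiH3:7])[CH:5]=[CH:9][CH:8]=[CH:1]1`, again has a ring of five carbon atoms with two double bonds, but these lie between C5 and C9 and between C8 and C1. Its saturated ring carbon is C6, which holds the acetoxy group and the silyl group on the one atom.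

Which bonds form and which break? One bond forms, Si7-C6, and one breaks, Si7-C1. The silyl group thus moves to the ring atom directly bonded to its old position. It stays whole, with its three hydrogens on silicon. C1 and C6 remain bonded to each other in the product.

What happens to the rest of the ring? C1-C8 rises to a double bond, and C5-C9 rises to a double bond. C6-C5 drops to a single bond, and C9-C8 drops to a single bond. Of the five ring bonds, four thus change, and the one between C1 and C6 is the exception.

What else stands next to the reacting atoms? C5, the neighbour of C6, and C8, the neighbour of C1, each bear one hydrogen and no other group, and so does C9. The acetoxy group is therefore the only substituent on the ring besides the silyl group. No hydrogen moves, and the acetoxy group keeps its place on C6, with its carbonyl and methyl groups untouched.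

What differs between the two ends of the silyl group's move? Silicon leaves a carbon that bears hydrogen and arrives at a carbon that bears oxygen.

How far a bond has come means the share that it has made of its change in Wiberg bond order between the path's two ends; energies are electronic, at B3LYP-D3(BJ)/def2-SVP, in the gas phase, counted from the minimum at the reactant end of the path. 16.1 kcal/mol up to the saddle point, +7.6 kcal/mol from end to end of the path. The saddle point in numbers: Si7-C6 2.18 Å (bond order 0.42) and Si7-C1 2.22 Å (bond order 0.38).

At the saddle point the two forming and breaking bonds have come 55% of their way on the mean; its class, 152 steps computed alike, has a median of 51%, with eight of ten from 49% to 54%: this step lies at the upper edge of that span, within a point of its end. These steps split at their median reaction energy, +1.4 kcal/mol: the half with the lower reaction energies has its saddle points at a median of 50%, the other half at 52%: in this class the bonds have come less far at the saddle points of the steps with the lower reaction energies; this step is of the half with the higher reaction energies. Over 87 classes computed alike the classes' saddle points lie at a median of 27% in the most downhill third of the classes, by their median reaction energies (-107.9 kcal/mol to -31.5 kcal/mol), of 39% in the middle third and of 51% in the third at the uphill end (-9.5 kcal/mol to +39.7 kcal/mol); this step's class, at +1.4 kcal/mol, stands in the last third; for related steps textbooks know this direction, the more downhill the earlier the saddle point, as the Hammond postulate. In this step's class the bonds have come within 3 points of the class's median in eight of ten or more of the steps: so much to allow for on a next step of the class; less far the lower that next step's reaction energy.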